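The question: how high is the barrier of the step `C[C@:2]1(C(F)(F)F)[CH:1]=[CH:6][C:7]1=O>>C/[C:2](C(F)(F)F)=[CH:1]\[CH:6]=[C:7]=O`, and how far does that number differ from level to level?

C2 carries a methyl group and a trifluoromethyl group and is bonded to C1 and to C7. C7 is the carbonyl carbon. Next to it stands C6, which carries one hydrogen, as does C1, and the double bond of the reactant joins C1 and C6. The reactant as drawn has a four-membered ring of carbon atoms. Going to the product, C7-C2 breaks, so the ring opens. C1-C2 rises to a double bond, C6-C1 drops to a single bond, and C7-C6 rises to a double bond. C2 keeps both of its groups and C7 keeps its oxygen. The step drawn here, read from left to right, is an electrocyclic ring opening of a cyclobutenone to a vinylketene.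

Two questions are open. What does it cost to reach the saddle point of this step, and what does each level make of the reaction energy? The saddle point and the minima on both sides were optimised at B3LYP-D3(BJ)/def2-SVP, and every other level named below is a single point on those geometries. The level here is B3LYP-D3(BJ)/def2-SVP in the gas phase and the kind of energy electronic energy, save where another is named; a barrier is measured from the reactant at its lowest located minimum. The step has a barrier of 26.9 kcal/mol at B3LYP-D3(BJ)/def2-SVP in the gas phase, in electronic energy, above the reactant at its lowest located minimum. Between its two ends lies a -7.9 kcal/mol reaction energy at B3LYP-D3(BJ)/def2-SVP in the gas phase, in electronic energy, between the reactant and the product, each at its lowest located minimum.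

Now the single points. What does M06-2X/def2-TZVP give on this set of structures? The calculation assigns the step a barrier of 29.4 kcal/mol at M06-2X/def2-TZVP//B3LYP-D3(BJ)/def2-SVP in the gas phase, in electronic energy, above the reactant at its lowest located minimum. The two ends are separated by a -7.7 kcal/mol reaction energy at M06-2X/def2-TZVP//B3LYP-D3(BJ)/def2-SVP in the gas phase, in electronic energy, between the reactant and the product, each at its lowest located minimum. In electronic energy in the gas phase, the change from B3LYP-D3(BJ)/def2-SVP to M06-2X/def2-TZVP//B3LYP-D3(BJ)/def2-SVP raises the barrier, counted from the reactant at its lowest located minimum, by 2.5 kcal/mol.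

Two levels remain, and they carry one functional name with two basis sets. What does ωB97X-D/6-311+G(d,p) give? Here the step has a barrier of 30.8 kcal/mol at ωB97X-D/6-311+G(d,p)//B3LYP-D3(BJ)/def2-SVP in the gas phase, in electronic energy, above the reactant at its lowest located minimum. Its two ends are separated by a -4.4 kcal/mol reaction energy at ωB97X-D/6-311+G(d,p)//B3LYP-D3(BJ)/def2-SVP in the gas phase, in electronic energy, between the reactant and the product, each at its lowest located minimum. In electronic energy in the gas phase, the change from B3LYP-D3(BJ)/def2-SVP to ωB97X-D/6-311+G(d,p)//B3LYP-D3(BJ)/def2-SVP raises the barrier, counted from the reactant at its lowest located minimum, by 3.9 kcal/mol.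

And what does ωB97X-D/def2-TZVP give, with its other basis set? The saddle point stands at a barrier of 30.3 kcal/mol at ωB97X-D/def2-TZVP//B3LYP-D3(BJ)/def2-SVP in the gas phase, in electronic energy, above the reactant at its lowest located minimum. The ring opening comes with a -5.6 kcal/mol reaction energy at ωB97X-D/def2-TZVP//B3LYP-D3(BJ)/def2-SVP in the gas phase, in electronic energy, between the reactant and the product, each at its lowest located minimum. In electronic energy in the gas phase, the change from B3LYP-D3(BJ)/def2-SVP to ωB97X-D/def2-TZVP//B3LYP-D3(BJ)/def2-SVP raises the barrier, counted from the reactant at its lowest located minimum, by 3.4 kcal/mol.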